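`CC[C:1](C)=[N+:8]=[N-:7].OC[C:2]#[CH:5]>>CC[C@:1]1(C)[N:8]=[N:7][C:2](CO)=[CH:5]1`

`CC[C:1](C)=[N+:8]=[N-:7].C[C:2]#[CH:5]>>CC[C@@:1]1(C)[N:8]=[N:7][C:2](C)=[CH:5]1`

The two reactions drawn here belong to one class: read from left to right, each is a 1,3-dipolar cycloaddition of a diazo compound to an alkyne.

The single change between the two structures is the group on C2 of the alkyne: a hydroxymethyl group in the hydroxymethyl member, a methyl group in the methyl member. The alkyne of the hydroxymethyl member is propargyl alcohol, and that of the methyl member is propyne; in each, a triple bond joins C2 to the terminal carbon C5, which bears one hydrogen. Both members share the same diazo compound. Its C1 carries a methyl and an ethyl group and is double-bonded to N8, which has a formal positive charge; N8 is joined to the terminal N7, which has a formal negative charge. In both members two bonds form, C1-C5 and N7-C2, and no bond breaks. C1-N8 drops to a single bond, and C5-C2 drops from a triple to a double bond. The changed group is attached directly to C2, an atom that gains a bond, and it forms no bond of its own; in the hydroxymethyl group the oxygen is bonded to the methylene carbon, not to C2. Each product is a ring of five atoms, C1, N8, N7, C2 and C5, with double bonds at N8-N7 and C5-C2 and with C1 bearing the methyl and ethyl groups.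

The numbers compared are electronic energies in the gas phase; gaps of 1.0 kcal/mol or less are left uncalled; one set of geometries, from B3LYP-D3(BJ)/def2-SVP, serves both levels; a barrier means, for both members, the height above the separated molecules.

At B3LYP/def2-SVP one finds a barrier of 12.3 kcal/mol for the hydroxymethyl member and of 16.5 kcal/mol for the methyl member; the hydroxymethyl member's is the lower by 4.2 kcal/mol.

At B3LYP-D3(BJ)/def2-SVP the calculation gives 5.0 kcal/mol for the hydroxymethyl member and 10.3 kcal/mol for the methyl member, a gap of 5.3 kcal/mol with the hydroxymethyl member as the lower.

The barriers move by -7.3 kcal/mol for the hydroxymethyl member and by -6.2 kcal/mol for the methyl member between B3LYP/def2-SVP and B3LYP-D3(BJ)/def2-SVP; taken as the methyl member's barrier less the hydroxymethyl member's, the gap is +4.2 kcal/mol at B3LYP/def2-SVP and +5.3 kcal/mol at B3LYP-D3(BJ)/def2-SVP, a move of 1.1 kcal/mol.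

Across 327 counted pairs of 313 reactions in this class, the median size of a barrier's move is 6.9 kcal/mol, that of a gap's move 0.7 kcal/mol; 1.8 kcal/mol or less is the move of eight gaps in ten; counted over the 238 pairs whose gap is called at B3LYP/def2-SVP: the same order at B3LYP-D3(BJ)/def2-SVP in 184, the other order in 11, too close to call in 43; this pair is among those counted.

As for a further pair of this class, carry the gap over from B3LYP/def2-SVP to B3LYP-D3(BJ)/def2-SVP unchanged and allow 1.8 kcal/mol, which covers eight cases of ten; the barriers themselves move at least twice as far: 6.9 kcal/mol in the median against 0.7 kcal/mol; these numbers are on the change of level alone, not on how true either level is.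

For this pair the gap's move is 1.1 kcal/mol: within the 1.8 kcal/mol that covers eight cases of ten; the pair's order holds: the hydroxymethyl member has the lower barrier at B3LYP/def2-SVP and at B3LYP-D3(BJ)/def2-SVP.

How often such an estimate holds was counted on some computed cases of the class; for further cases it may hold less often.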